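`Br[c:5]1[cH:3][cH:6]o[cH:7]1.COC(=O)[C:2](Cl)=[CH2:8]`

Two new carbon-carbon bonds have to form, joining the ring carbons C6 and C7 of the diene `Br[c:5]1[cH:3][cH:6]o[cH:7]1` to C2 and C8 of `[CH2:8]=[C:2](Cl)C(=O)OC`. Nothing has to break completely. C8-C2 drops to a single bond, C6-C3 and C5-C7 drop to single bonds, and C3-C5 rises to a double bond. Bookkeeping for the drawing: bromine sits on C5, C7 is next to C5, and both C6 and C7 are bonded to the ring oxygen. C2 carries chlorine and the ester group, and C8 is the methylene end.

The fork is in the pairing. On the meta paths C6-C8 and C7-C2 form. On the para paths C6-C2 and C7-C8 form. Put another way, the meta pairing joins C2 to C7, right beside the bromine carbon, and the para pairing joins C2 to C6. Each pairing also comes as exo and as endo, four paths in all. The exo meta path leads to `COC(=O)[C@@]1(Cl)C[C@@H]2C=C(Br)[C@H]1O2`, the endo meta path to `COC(=O)[C@]1(Cl)C[C@@H]2C=C(Br)[C@H]1O2`, the endo para path to `COC(=O)[C@]1(Cl)C[C@H]2O[C@@H]1C=C2Br` and the exo para path to `COC(=O)[C@]1(Cl)C[C@@H]2O[C@H]1C=C2Br`. In all four the reacting atoms form a ring of six atoms at the transition state, and in each the ester carbonyl group is s-cis to the reacting C8-C2 double bond.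

Questions to carry along. How far has each new bond come at each transition state? Does the bond at C8 run ahead of the bond at C2 on all four paths? How high is each barrier, and can the four be told apart?

Note for the progress figures: by bond order is meant the Wiberg bond order in the IAO basis, at B3LYP-D3(BJ)/def2-SVP.

Start with exo meta, with C6-C8 and C7-C2 as the new bonds. Its saddle point has lengths of 1.88 Å for C6-C8 and 2.51 Å for C7-C2 at the transition state of the exo meta path. In bond order, C6-C8 has made 60% of its change in bond order, and C7-C2 has made 26% of its change in bond order.

The second meta saddle point has lengths of 1.91 Å for C6-C8 and 2.42 Å for C7-C2 at the transition state of the endo meta path. Here C6-C8 has made 57% of its change in bond order, and C7-C2 has made 29% of its change in bond order.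

Now switch partners, with C6-C2 and C7-C8 as the new bonds. One para saddle point has lengths of 2.48 Å for C6-C2 and 1.89 Å for C7-C8 at the transition state of the endo para path. Here C6-C2 has made 26% of its change in bond order, and C7-C8 has made 59% of its change in bond order.

The remaining para saddle point has lengths of 2.54 Å for C6-C2 and 1.87 Å for C7-C8 at the transition state of the exo para path. Here C6-C2 has made 24% of its change in bond order, and C7-C8 has made 60% of its change in bond order.

Where do these four structures sit along their paths? The transition state is central in all four paths.

Now the heights. Barriers are counted from the separated molecules; unless something else is named they are given in electronic energy, in the gas phase, at ωB97M-V/def2-TZVP//B3LYP-D3(BJ)/def2-SVP. As computed, in rising order of the barrier in electronic energy above the separated molecules at ωB97M-V/def2-TZVP//B3LYP-D3(BJ)/def2-SVP in the gas phase: the endo para path, 17.0 kcal/mol, and the exo para path, 17.6 kcal/mol, and the endo meta path, 17.7 kcal/mol, about the same; the exo meta path, 19.1 kcal/mol.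

Can the two para paths be separated? The barrier in electronic energy above the separated molecules at ωB97M-V/def2-TZVP//B3LYP-D3(BJ)/def2-SVP in the gas phase of the exo para path and that of the endo para path lie 0.6 kcal/mol apart, which counts as about the same. The endo para path and the exo para path lie too close to name a winner.

Across the fork, the calculation has this: the barrier in electronic energy above the separated molecules at ωB97M-V/def2-TZVP//B3LYP-D3(BJ)/def2-SVP in the gas phase of the endo para path and that of the endo meta path lie 0.7 kcal/mol apart, which counts as about the same. For the remaining path, the barrier in electronic energy above the separated molecules at ωB97M-V/def2-TZVP//B3LYP-D3(BJ)/def2-SVP in the gas phase of the endo para path lies 2.1 kcal/mol below that of the exo meta path.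

And the products? In the calculation, in rising order of the reaction energy in electronic energy between the separate, relaxed molecules of the two sides at ωB97M-V/def2-TZVP//B3LYP-D3(BJ)/def2-SVP in the gas phase: the endo para path, -17.3 kcal/mol, and the exo para path, -17.2 kcal/mol, and the endo meta path, -17.0 kcal/mol, and the exo meta path, -16.3 kcal/mol, about the same.

Back to the transition states, one question at a time. Which new bond has come further on each meta path? C6-C8 is further along than C7-C2 at the transition state of the endo meta path, and C6-C8 is further along than C7-C2 at the transition state of the exo meta path.

And on each para path? At the transition state of the endo para path, C6-C2 is less advanced than C7-C8, and at the transition state of the exo para path, C7-C8 is further along than C6-C2.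

A second set of barriers is worth keeping beside the first, for my own later comparison. The calculation has a barrier of 13.9 kcal/mol in electronic energy above the separated molecules at B3LYP-D3(BJ)/def2-SVP in the gas phase on the exo meta path. Next to it stands a barrier of 13.1 kcal/mol in electronic energy above the separated molecules at B3LYP-D3(BJ)/def2-SVP in the gas phase on the endo meta path. Then comes a barrier of 12.1 kcal/mol in electronic energy above the separated molecules at B3LYP-D3(BJ)/def2-SVP in the gas phase on the endo para path. Beside that stands a barrier of 12.0 kcal/mol in electronic energy above the separated molecules at B3LYP-D3(BJ)/def2-SVP in the gas phase on the exo para path.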